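`C[C:1]1=[C:4](Br)[C:2](=O)[C:8](=[O:7])[N:6]1C`

You are looking at two carbonyl carbons bonded to each other, C8 and C2, with a nitrogen carrying a methyl group, N6, bonded to C8: `C[C:1]1=[C:4](Br)[C:2](=O)[C:8](=[O:7])[N:6]1C>>C/[C:1]([C:4](Br)=[C:2]=O)=[N:6]\C.[C-:8]#[O+:7]`. As drawn, from left to right, this step is a loss of carbon monoxide from a pyrrole-2,3-dione to an imidoylketene. What is the molecule on the left? It is a five-membered ring of four carbons and one nitrogen, `C[C:1]1=[C:4](Br)[C:2](=O)[C:8](=[O:7])[N:6]1C`. What sits on the rest of its atoms? C1 carries a methyl group and is double-bonded to C4, and C4 carries a bromine and is bonded to C2. And what stands on the right? You find two molecules. One is the open-chain imidoylketene, `C/[N:6]=[C:1](\C)[C:4](Br)=[C:2]=O`. The other is carbon monoxide, `[C-:8]#[O+:7]`, made of C8 and O7, drawn with a triple bond, a formal minus charge on C8 and a formal plus charge on O7. Which bonds are gone? N6-C8 breaks and C8-C2 breaks, and C8 leaves with O7. Which bonds are new? No pair of atoms on the right is bonded that was unbonded on the left. What you do see is a change of drawn order: N6-C1 rises to a double bond, C4-C1 drops to a single bond, C2-C4 rises to a double bond, and C8-O7 rises to a triple bond. C2 now has two double bonds, one to C4 and one to its oxygen. Electronic energies in the gas phase are used throughout; the geometries come from B3LYP-D3(BJ)/def2-SVP and stay the same at both levels; a reaction energy is the difference between the separate, relaxed molecules of the two sides. At B3LYP/def2-SVP this step's reaction energy is 42.3 kcal/mol; at B3LYP-D3(BJ)/def2-SVP it is 46.4 kcal/mol, a shift of +4.1 kcal/mol. Over 226 counted steps of this class, the median shift is +3.9 kcal/mol, with eight of ten between +3.4 kcal/mol and +4.2 kcal/mol; this step is among those counted and lies inside that span. As to a further step of the class, add 3.9 kcal/mol to its reaction energy at B3LYP/def2-SVP to estimate the one at B3LYP-D3(BJ)/def2-SVP, with a margin of 0.5 kcal/mol, that span's farthest reach from its median; what the margin covers is the shift's spread among the counted steps, not the error of either level. Worked on this step, 42.3 kcal/mol plus 3.9 kcal/mol makes 46.2 kcal/mol; the value computed at B3LYP-D3(BJ)/def2-SVP is 46.4 kcal/mol, a gap of 0.2 kcal/mol, inside the margin. This step's reaction energy is better taken from ωB97M-V/def2-TZVP, which on the same geometries gives +36.7 kcal/mol.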